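Let us start with what the drawing gives us. On the board we have `FC(F)[C:3]#[N+:1][S-:8].C[C:5]1=[CH:6]CCC1=O>>C[C@:5]12C(=O)CC[C@H:6]1[C:3](C(F)F)=[N:1][S:8]2` and, beside it, `C[C:3]#[N+:1][S-:8].C[C:5]1=[CH:6]CCC1=O>>C[C:3]1=[N:1][S:8][C@@:5]2(C)C(=O)CC[C@@H:6]12`. In both, a chain of three atoms, C3, N1 and S8, meets the same ring ketone, `C[C:5]1=[CH:6]CCC1=O`. C3 carries a difluoromethyl group in one member and a methyl group in the other, and that is the one change we have made. On the ring partner, C5 carries a methyl group and stands next to the carbonyl carbon, while C6 carries a hydrogen. C3-C6 forms and S8-C5 forms, so the group we changed sits directly on an atom that gains a bond. C6-C5 drops to a single bond, and C3-N1 drops from a triple to a double bond.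

Let us take the forecast that was made from the structures alone. The forecaster reasoned that the difluoromethyl group would pull density from C3 and lower the filled orbital of the chain. The forecaster reasoned that this would weaken the main orbital interaction with the ring partner, and that the barrier would rise on that count alone. The forecaster argued that bending the carbon-nitrogen-sulfur unit would be the main cost of reaching the transition state. It reasoned that the difluoromethyl group would make that bending easier. The forecaster expected the difluoromethyl member to have the lower barrier. It judged that the lost orbital interaction would eat into that advantage, and it guessed a figure for the gap.

Unless something else is named, an energy here is an electronic energy at ωB97M-V/def2-TZVP on geometries from B3LYP-D3(BJ)/def2-SVP in the gas phase, and a barrier is counted from the separated molecules. The blind forecast that the difluoromethyl member would have the lower barrier holds: the barrier in electronic energy above the separated molecules at ωB97M-V/def2-TZVP//B3LYP-D3(BJ)/def2-SVP in the gas phase for the methyl member, 10.5 kcal/mol, is higher than that for the difluoromethyl member, 5.9 kcal/mol. As to the margin, the blind forecast of 1.5 kcal/mol for the gap by which the difluoromethyl member would lie below the other, both barriers taken in electronic energy above the separated molecules at ωB97M-V/def2-TZVP//B3LYP-D3(BJ)/def2-SVP in the gas phase, came out 3.1 kcal/mol too small. In the calculation, the barrier in electronic energy above the separated molecules at ωB97M-V/def2-TZVP//B3LYP-D3(BJ)/def2-SVP in the gas phase of the methyl member lies 4.6 kcal/mol above that of the difluoromethyl member.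

Now we put the two transition states side by side. Charges are IAO charges and bond orders are Wiberg bond orders in the IAO basis, at B3LYP-D3(BJ)/def2-SVP. We begin at the atom that carries the group, with its new bond to C6. C3-C6 at the transition state of the methyl member, 2.17 Å, is shorter than that bond at the transition state of the difluoromethyl member, 2.21 Å. On C3 itself, the charge on C3 at the transition state of the methyl member, 0.12 e, is more positive than that at the transition state of the difluoromethyl member, 0.05 e. Across from it sit the two ring carbons, and there the two members are about the same in the charge on C6 and the charge on C5, all at the transition state. Stepping back to the whole saddle point, the transition state is early in both members.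

Where does the step end? The reaction energy in electronic energy between the separate, relaxed molecules of the two sides at ωB97M-V/def2-TZVP//B3LYP-D3(BJ)/def2-SVP in the gas phase for the difluoromethyl member, -56.2 kcal/mol, is lower than that for the methyl member, -45.0 kcal/mol. A second pair of barriers goes on the board: the barrier in electronic energy above the separated molecules at B3LYP-D3(BJ)/def2-SVP in the gas phase for the methyl member, 4.4 kcal/mol, is higher than that for the difluoromethyl member, -0.9 kcal/mol.

That leaves the sulfur end of the new ring. On S8, the charge on S8 at the transition state of the methyl member, 0.03 e, is more negative than that at the transition state of the difluoromethyl member, 0.06 e. Then comes the bond itself, and S8-C5 at the transition state of the methyl member, 2.84 Å, is shorter than that bond at the transition state of the difluoromethyl member, 2.98 Å. Does the S8-C5 distance at the transition state go along with the barrier here?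

In this pair the lower barrier in electronic energy above the separated molecules at ωB97M-V/def2-TZVP//B3LYP-D3(BJ)/def2-SVP in the gas phase goes with the longer S8-C5 distance at the transition state.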